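The path begins at its reactant end, before any bond has started to change, with the two molecules on the left of `C/[N+:8]([CH2-:9])=[CH:6]/C#N.N#CC[CH:3]=[CH2:5]>>C[N:8]1[CH2:9][CH2:5][C@H:3](CC#N)[C@@H:6]1C#N`. As drawn, from left to right, this step is a 1,3-dipolar cycloaddition of an azomethine ylide to an alkene. The ylide is `C/[N+:8]([CH2-:9])=[CH:6]/C#N`. Its nitrogen, N8, carries the formal positive charge and a methyl group. Besides the methyl group, N8 is bonded to C9 and C6. C9 is a methylene carbon with two hydrogens and the formal negative charge. C6 is joined to N8 by a drawn double bond, and it bears one hydrogen and a cyano group. The alkene is `N#CC[CH:3]=[CH2:5]`. Its drawn double bond is C3-C5. C5 is a methylene end with two hydrogens and no further group. C3 bears one hydrogen and a cyanomethyl group, in which a methylene carbon stands between C3 and the cyano group. Each reactant therefore holds one cyano group: on the ylide it stands directly on a reacting atom, and on the alkene it stands one carbon away from a reacting atom.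

Two bonds form in this step. C6-C3 forms between the cyano-bearing carbon of the ylide and the substituted carbon of the alkene. C9-C5 forms between the methylene carbon of the ylide and the methylene end of the alkene. C3-C5 and C6-N8 each drop to a single bond. No bond breaks. The product is `C[N:8]1[CH2:9][CH2:5][C@H:3](CC#N)[C@@H:6]1C#N`, a saturated ring of five atoms, one nitrogen and four carbons, and it carries no formal charge. Its ring runs from N8 through C9, C5, C3 and C6 back to N8. N8 keeps its methyl group, C6 keeps its cyano group and hydrogen, and C3 keeps its cyanomethyl group and hydrogen. C9 and C5 are now neighbouring methylene carbons of the ring, and C3 and C6 are neighbouring stereocentres. The transition state between these two ends has the exo shape, and the path was followed from it down to both ends. Counted from the complex of the two partners, the energies are electronic, at B3LYP-D3(BJ)/def2-SVP in the gas phase; how far a bond has come is measured by the share made of its change in Wiberg bond order from end to end of the path. This step's barrier is 8.9 kcal/mol and its reaction energy -45.3 kcal/mol. The saddle point in numbers: C6-C3 2.57 Å (bond order 0.23) and C9-C5 2.28 Å (bond order 0.33). There the two forming bonds have come 28% of their way on the mean; in its class, 258 steps computed alike, the median is 27% and eight of ten lie between 20% and 30%: this step lies inside that span. Up to a reaction energy of -43.0 kcal/mol, their median, these steps make up the more downhill half, with saddle points at a median of 26%; the other half at 27%: within a point of each other: in this class the two halves do not part; this step is of the more downhill half. Taken class by class, 87 classes computed alike: the classes' saddle points lie at a median of 27% in the third with the most downhill median reaction energies (-107.9 kcal/mol to -31.5 kcal/mol), 39% in the middle third, 51% in the third at the uphill end (-9.5 kcal/mol to +39.7 kcal/mol); this step's class, at -43.0 kcal/mol, belongs to the first third; for related steps textbooks know this direction, the more downhill the earlier the saddle point, as the Hammond postulate. Eight of ten or more of the steps of this step's class keep within 7 points of its median; allow for as much on a next step of the class.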